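Which groups sit on the reacting atoms? The reaction as drawn is `[CH:1]#[N+:3][NH-:6].CC(=O)N[C:5](C)=[CH2:7]>>CC(=O)N[C@:5]1(C)[CH:1]=[N:3][NH:6][CH2:7]1`. The step drawn here, read from left to right, is a 1,3-dipolar cycloaddition of a nitrile imine to an alkene.

What does the nitrile imine carry? It is a chain of three heavy atoms: C1, N3 and N6. C1 bears one hydrogen and is joined to N3 by a triple bond. N3 bears no hydrogen and a formal positive charge, and it is bonded to N6. N6 bears one hydrogen and a formal negative charge. No other group stands on this chain.

What does the alkene carry? Its double bond joins C5 to C7. C7 is a methylene end with two hydrogens. C5 bears two groups: a methyl group and an amide nitrogen. That nitrogen carries one hydrogen and an acetyl group. Neither of these two groups takes part in a bond that changes.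

Which atoms become joined? Two bonds form. C1-C5 links the carbon end of the nitrile imine to the alkene carbon that bears the two groups. N6-C7 links the nitrogen end to the methylene end. In the same step, C1-N3 drops to a double bond and C5-C7 drops to a single bond.

What is new in the product? A five-membered ring now holds C1, N3, N6, C7 and C5, in that order around the ring, and the drawn structure has no formal charges. C5 is a saturated ring carbon with a defined configuration, bearing the methyl group and the amide nitrogen. C1 bears its hydrogen and a double bond to N3, and N6 bears its hydrogen and a new bond to C7.

Both barriers are electronic energies in the gas phase, counted from the separated molecules, on geometries from B3LYP-D3(BJ)/def2-SVP. The barrier of this step: 7.9 kcal/mol at B3LYP-D3(BJ)/def2-SVP; 10.2 kcal/mol at ωB97M-V/def2-TZVP; the move, +2.3 kcal/mol. The class's own record, 173 steps computed alike: a median move of +3.7 kcal/mol, eight of ten from +3.0 kcal/mol to +5.3 kcal/mol: this step lies under the lower end of that span. A next step of this class computed alike: its barrier at B3LYP-D3(BJ)/def2-SVP plus the class's median, give or take 1.6 kcal/mol, is what to expect at ωB97M-V/def2-TZVP: it held in eight of ten or more of these steps. This step's own sum, 11.6 kcal/mol, misses its barrier at ωB97M-V/def2-TZVP by 1.4 kcal/mol: within the allowance; the allowance is the longer of the span's two sides, so a step beyond the span's nearer end can still lie within the allowance; without the median added the miss is 2.3 kcal/mol; this step is one of the 173 steps counted.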